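Let us start with what is drawn on the board. One molecule is `N[C:7](N)=[N:2]O`. Its carbon C7 carries two amino groups and is doubly bonded to N2, and N2 carries a hydroxyl group. The other molecule is `C[C:6](N)=[O:9]`. Its carbon C6 carries a methyl group and an amino group and is doubly bonded to O9. The product is `C[C:6]1(N)[O:9][C:7](N)(N)[N:2]1O`, a ring of four atoms as drawn, and every group still sits on the atom where it began.

We read the bond changes off the two drawings. C6-N2 forms and O9-C7 forms. C6-O9 drops to a single bond, and C7-N2 drops to a single bond. At the saddle point the reacting atoms C6, O9, C7 and N2 form a ring of four atoms.

Now we need an energy, and with it a convention: the level is B3LYP-D3(BJ)/def2-SVP in the gas phase and the energies are given in electronic energy, unless something else is named; a barrier is counted from the separated molecules. All geometries of the step were optimised at that level, and each other level is a single point on them. How high is the barrier at each level? How does the number differ once we leave the level of the geometries?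

We take the barriers as one set: with the saddle point and the minima on both sides kept as optimised at B3LYP-D3(BJ)/def2-SVP, the barrier in electronic energy above the separated molecules in the gas phase comes to 34.5 kcal/mol at B3LYP-D3(BJ)/def2-SVP, 41.3 kcal/mol at B3LYP/def2-SVP and 36.9 kcal/mol at ωB97M-V/def2-TZVP.

Next come the differences against the level of the geometries, in the same order of levels. For the level that shares its basis set with the geometries, the calculation finds that in electronic energy in the gas phase, the change from B3LYP-D3(BJ)/def2-SVP to B3LYP/def2-SVP//B3LYP-D3(BJ)/def2-SVP raises the barrier, counted from the separated molecules, by 6.8 kcal/mol. For the remaining level, in electronic energy in the gas phase, the change from B3LYP-D3(BJ)/def2-SVP to ωB97M-V/def2-TZVP//B3LYP-D3(BJ)/def2-SVP raises the barrier, counted from the separated molecules, by 2.3 kcal/mol.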